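In `CCOC(=O)c1c([CH:10]=[O:3])c(C)n(-c2ccccc2)c1C.O=[C:9]([C@@H]1CCC[N:4]1[C:6]1=[CH:2]CCCC1)[OH:11]>>CCOC(=O)c1c([C@@H:10]([OH:3])[C@@H:2]2CCCC/[C:6]2=[N+:4]2/CCC[C@H]2[C:9](=O)[O-:11])c(C)n(-c2ccccc2)c1C` the substrate carries its aldehyde group, C10 doubly bonded to O3, on a pyrrole ring carbon that stands between the carbon with the ester group and the carbon with a methyl group; the ring nitrogen bears a phenyl group. In the cyclohexanone proline enamine, C2 is a ring carbon with one hydrogen, joined by a double bond to C6, and C6 carries N4, the nitrogen of the five-membered proline ring. Next to N4 in that ring stands the carbon with the carboxylic acid group, in which C9 bears O11 and O11 bears H11. Comparing the two sides of the drawing, C10-C2 forms, O3-H11 forms and H11-O11 breaks. C6-C2 drops to a single bond, N4-C6 rises to a double bond, and C10-O3 drops to a single bond. The product carries a positive formal charge on N4 and a negative one on O11. This is an addition of a proline enamine to an aldehyde.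

How high is the saddle point of this step? What does the number become in another kind of energy, and what with another zero? As a convention, read electronic energy, gas phase, counted from the separated molecules, save where noted. A neural network potential, OrbMol v2, supplied both geometries and energies. For this step the calculation finds a barrier that comes to 3.8 kcal/mol above the separated molecules, in electronic energy. Only one starting conformer was followed.

The kind of energy comes next. The treatment of low modes after Grimme gives each vibration an entropy between that of a harmonic oscillator and that of a free rotor, nearer the rotor the softer the vibration, while zero-point energy and enthalpy stay harmonic. The barrier, counted from the separated molecules, rises by 16.5 kcal/mol when free energy (298 K, 1 atm, low modes after Grimme) takes the place of electronic energy. Most of that rise is the price of joining two freely moving molecules into one. The step then has a barrier that comes to 20.3 kcal/mol above the separated molecules, in free energy.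

From where is the barrier counted? Two partners offer two zeros: the molecules apart, or the pair that they form. For the second of these, the computed value is a barrier that comes to 21.3 kcal/mol above the complex of the two partners, in electronic energy. Counted from the complex of the two partners the barrier in electronic energy is 17.5 kcal/mol higher than counted from the separated molecules. Repeated in free energy, the count gives a barrier that comes to 21.1 kcal/mol above the complex of the two partners, in free energy.

The step has a reaction energy that comes to 8.3 kcal/mol between the minima at the two ends of the path (a count from the complex of the reactants, not from the separated molecules), in electronic energy. The potential was trained to reproduce ωB97M-V/def2-TZVPD. The numbers include one correction fitted to DFT on like steps: the energy of the saddle point was lowered by three tenths of a kcal/mol.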